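`N#C[C:6]1=[CH:3]C[CH:1]=[CH:9]1.C[C:4]#[C:5]C#N`

C3-C4 and C1-C5 are the two bonds that have to be made in `N#C[C:6]1=[CH:3]C[CH:1]=[CH:9]1.C[C:4]#[C:5]C#N>>C[C:4]1=[C:5](C#N)[C@@H:1]2C[C@H:3]1[C:6](C#N)=[CH:9]2`. As drawn, from left to right, this step is a Diels-Alder reaction with an alkyne as the dienophile.

The five-membered ring `N#C[C:6]1=[CH:3]C[CH:1]=[CH:9]1` carries a cyano group on C6. Its double bonds are C3-C6 and C9-C1, joined through the single bond C6-C9, and a methylene group links C3 to C1. The alkyne `C[C:4]#[C:5]C#N` holds the triple bond C4-C5, with a methyl group on C4 and a cyano group on C5. Every pair of atoms joined in the reactants stays joined in the product, and what has to be given up is multiple-bond order. C3-C6 and C9-C1 each drop to a single bond, C6-C9 rises to a double bond, and C4-C5 drops to a double bond. In the product, C1 and C3 are bridgeheads, linked by the methylene carbon, by C9 and C6, and by C5 and C4.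

At the saddle point the reacting atoms form a ring of six atoms. This saddle point and the minima on both sides were optimised at B3LYP-D3(BJ)/def2-SVP, and every other level is a single point on those geometries. How high is the barrier at the level of the geometry? What do M06-2X/6-31G(d) and M06-2X/6-311+G(d,p) give for the same structures, and how far apart do the numbers lie? Energies are given in electronic energy at B3LYP-D3(BJ)/def2-SVP in the gas phase and a barrier is counted from the separated molecules, unless something else is named. The step has a 13.7 kcal/mol barrier in electronic energy above the separated molecules at B3LYP-D3(BJ)/def2-SVP in the gas phase. Single points on the same structures yield a 16.5 kcal/mol barrier in electronic energy above the separated molecules at M06-2X/6-31G(d)//B3LYP-D3(BJ)/def2-SVP in the gas phase. The remaining set of single points brings a 17.8 kcal/mol barrier in electronic energy above the separated molecules at M06-2X/6-311+G(d,p)//B3LYP-D3(BJ)/def2-SVP in the gas phase.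

Now the product side of the path: how much energy separates the two reactants from the bridged product? The step carries a reaction energy that comes to -36.0 kcal/mol in electronic energy between the separate, relaxed molecules of the two sides at B3LYP-D3(BJ)/def2-SVP in the gas phase. The single points on the same minima supply a reaction energy that comes to -39.2 kcal/mol in electronic energy between the separate, relaxed molecules of the two sides at M06-2X/6-31G(d)//B3LYP-D3(BJ)/def2-SVP in the gas phase. Beside it stands a reaction energy that comes to -35.4 kcal/mol in electronic energy between the separate, relaxed molecules of the two sides at M06-2X/6-311+G(d,p)//B3LYP-D3(BJ)/def2-SVP in the gas phase.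

What separates each single-point barrier from the barrier at the level of the geometry? Taking the levels in the same sequence, in electronic energy in the gas phase, the change from B3LYP-D3(BJ)/def2-SVP to M06-2X/6-31G(d)//B3LYP-D3(BJ)/def2-SVP raises the barrier, counted from the separated molecules, by 2.8 kcal/mol. For the remaining level, in electronic energy in the gas phase, the change from B3LYP-D3(BJ)/def2-SVP to M06-2X/6-311+G(d,p)//B3LYP-D3(BJ)/def2-SVP raises the barrier, counted from the separated molecules, by 4.1 kcal/mol.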